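`[H]/[N:6]=[CH:8]\OC.C[O:5][NH:4][CH3:2]`

The bonds that change lie in a ring of six reacting atoms: H2, C2, N4, O5, C8 and N6. Two molecules supply them. The reactant `C[O:5][NH:4][CH3:2]` contributes the chain H2, C2, N4, O5, in which a methyl carbon C2 carries H2 and is bonded to N4, and N4 is bonded to the methoxy oxygen O5. The reactant `[H]/[N:6]=[CH:8]\OC` contributes the imine unit, in which C8 is doubly bonded to N6 and carries a methoxy group of its own.

Read from the drawn structures, four bonds are made or lost. H2-N6 forms and O5-C8 forms. C2-H2 breaks and N4-O5 breaks. Between the same pictures C2-N4 rises to a double bond, and C8-N6 drops to a single bond. The products are `CO[CH:8]([NH2:6])[O:5]C`, in which C8 holds two methoxy groups and an amino group, and the imine `C=N`.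

The drawing leaves several things open. How long are the four bonds at the saddle point? Has the hydrogen transfer come as far as the transfer of the methoxy group? Which side does the saddle point look like?

The RGD1 data set gives the saddle point and the energies: electronic energies at B3LYP-D3/TZVP in the gas phase, each side as the set optimised it, each molecule on its own. Ours, on the set's geometries, are the bond orders (Wiberg, IAO basis) and the IAO charges, at B3LYP-D3(BJ)/def2-SVP. The set assigned the saddle point to this reaction with a trained classifier, and it reports no path followed from it at a DFT level.

The optimised saddle point has H2-N6 at 1.29 Å and O5-C8 at 2.40 Å and C2-H2 at 1.41 Å and N4-O5 at 1.94 Å at the transition state. The bond orders translate these distances into shares of change. For the hydrogen, C2-H2 has made 57% of its change in bond order, and H2-N6 has made 49% of its change in bond order. For the oxygen, N4-O5 has made 48% of its change in bond order, and O5-C8 has made 12% of its change in bond order. On the two new bonds, at the transition state, H2-N6 is further along than O5-C8. On the two contacts of O5, at the transition state, N4-O5 is further along than O5-C8. The two bonds that only change order show a bond order of 1.40 for C2-N4 at the transition state and a bond order of 1.61 for C8-N6.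

As to the place of the saddle point between the two sides, on average the four forming and breaking bonds stand at 42% of their change in bond order, and the saddle point is central.

How high is the climb, then? The data set reports a 47.7 kcal/mol barrier above the separate reactants. The comparison of the two sides comes out as a -28.0 kcal/mol reaction energy. For the back reaction, in which the imine and the amide acetal product exchange the same atoms, the corresponding figure is a 75.6 kcal/mol reverse barrier above the separate products.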